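In `O=[S:10]1(=O)[CH2:8][CH:3]=[CH:6][C:5](Oc2ccccc2)=[CH:9][CH2:7]1` the sulfonyl sulfur S10 stands in a seven-membered ring between two methylene carbons, C7 and C8. Next to C8 stands C3, a ring carbon with one hydrogen that is double-bonded to C6. Next to C7 stands C9, also with one hydrogen, double-bonded to C5. The one substituent on the carbon skeleton is a phenoxy group, attached through its oxygen to C5, which lies two bonds from C7 and three bonds from C8. The step as drawn is `O=[S:10]1(=O)[CH2:8][CH:3]=[CH:6][C:5](Oc2ccccc2)=[CH:9][CH2:7]1>>O=[S:10]=O.c1ccc(O/[C:5](=[CH:6]/[CH:3]=[CH2:8])[CH:9]=[CH2:7])cc1`. As drawn, from left to right, this step is a cheletropic loss of sulfur dioxide from a 2,7-dihydrothiepine 1,1-dioxide to a hexa-1,3,5-triene whose middle double bond is cis along the chain. Two bonds break, C8-S10 and C7-S10, both at S10, and the sulfur departs with its two oxygens as `O=S=O`. In the carbon chain that remains, C8-C3 rises to a double bond, C9-C7 rises to a double bond and C6-C5 rises to a double bond. C3-C6 drops to a single bond and C5-C9 drops to a single bond. The new molecule `[CH2:8]=[CH:3]/[CH:6]=[C:5](\[CH:9]=[CH2:7])Oc1ccccc1` is an open chain of six carbons, with C7 and C8 as its two methylene ends, each now bound to one carbon, and its middle double bond, C6-C5, carries the phenoxy group at C5. The geometries come from B3LYP-D3(BJ)/def2-SVP; the barriers, electronic energies in the gas phase, count from the reactant at its lowest located minimum. 19.2 kcal/mol at B3LYP-D3(BJ)/def2-SVP, 24.1 kcal/mol at B3LYP-D3(BJ)/def2-TZVP: this step's barrier moves by +4.9 kcal/mol between the two. Among the 109 steps of its class computed alike the median move is +4.9 kcal/mol; between +4.3 kcal/mol and +5.3 kcal/mol lie eight of ten: this step lies inside that span. For a next step of this class computed alike, add the class's median to its barrier at B3LYP-D3(BJ)/def2-SVP and allow 0.6 kcal/mol either way for the barrier at B3LYP-D3(BJ)/def2-TZVP: of the steps counted, eight of ten or more bear that out. Left as it stands, this step's 19.2 kcal/mol at B3LYP-D3(BJ)/def2-SVP lies 4.9 kcal/mol from its barrier at B3LYP-D3(BJ)/def2-TZVP; once the median is added the distance is 0.0 kcal/mol (the sum: 24.1 kcal/mol): within the allowance. The 109 steps counted include this step. With the geometries unchanged, a better level, ωB97M-V/def2-TZVP, gives this step a barrier of 36.2 kcal/mol.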